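Question: for the rearrangement `N[C:8](C[O:6][CH:5]=O)=[O:7]>>N[C@@:8]1([O:7][CH:5]=O)C[O:6]1`, how high is the barrier at the level of the geometries, and what do the other levels give on those same geometries?

Answer. Start with the reactant `N[C:8](=[O:7])C[O:6][CH:5]=O`. C8 is the carbon of a primary amide: it carries the amino group, the doubly bonded oxygen O7 and a methylene group. That methylene group is bonded to O6, and O6 in turn is bonded to the formyl carbon C5, which carries a hydrogen and its own doubly bonded oxygen. So the amide and the formate ester are held apart by one methylene carbon only.

Now the product `N[C@@:8]1([O:7][CH:5]=O)C[O:6]1`. The formyl group has left O6 and sits on O7, and O6 is bonded to C8, so C8, the methylene carbon and O6 make a ring of three atoms. Three bonds change as drawn, and a fourth changes its order. C8-O6 forms. O7-C5 forms. O6-C5 breaks. C8-O7 drops to a single bond. At the saddle point the reacting atoms C8, O6, C5 and O7 form a ring of four atoms. C8 becomes a stereocentre with four different neighbours: the amino group, O7, O6 and the methylene carbon.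

The geometries of the saddle point and of the minima on both sides were optimised at B3LYP-D3(BJ)/def2-SVP in the gas phase. Every other level is a single point on these geometries. As for the convention, barriers are counted from the minimum at the reactant end of the path; unless something else is named they are given in electronic energy, in the gas phase, at B3LYP-D3(BJ)/def2-SVP.

How high is the climb from the open amide to this saddle point, and where does the product lie? The calculation gives a barrier of 58.9 kcal/mol in electronic energy above the minimum at the reactant end of the path at B3LYP-D3(BJ)/def2-SVP in the gas phase. For the product end it gives a reaction energy of 39.9 kcal/mol in electronic energy between the minima at the two ends of the path at B3LYP-D3(BJ)/def2-SVP in the gas phase.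

What does the dispersion term do to the barrier? Here at B3LYP-D3(BJ)/def2-SVP, in electronic energy, the D3(BJ) dispersion term moves the barrier, counted from the minimum at the reactant end of the path, by 0.3 kcal/mol, which counts as about the same. With the term left out, the calculation gives a reaction energy of 39.5 kcal/mol in electronic energy between the minima at the two ends of the path at B3LYP/def2-SVP//B3LYP-D3(BJ)/def2-SVP in the gas phase.

What happens with another functional and the triple-zeta basis set? In the calculation, going from B3LYP-D3(BJ)/def2-SVP to M06-2X/def2-TZVP//B3LYP-D3(BJ)/def2-SVP, in electronic energy in the gas phase, raises the barrier, counted from the minimum at the reactant end of the path, by 1.8 kcal/mol. The product end then comes out with a reaction energy of 35.5 kcal/mol in electronic energy between the minima at the two ends of the path at M06-2X/def2-TZVP//B3LYP-D3(BJ)/def2-SVP in the gas phase.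

And the third functional? In the calculation, going from B3LYP-D3(BJ)/def2-SVP to ωB97M-V/def2-TZVP//B3LYP-D3(BJ)/def2-SVP, in electronic energy in the gas phase, moves the barrier, counted from the minimum at the reactant end of the path, by 0.4 kcal/mol, which counts as about the same. For the two ends it gives a reaction energy of 37.1 kcal/mol in electronic energy between the minima at the two ends of the path at ωB97M-V/def2-TZVP//B3LYP-D3(BJ)/def2-SVP in the gas phase.

Set side by side for this one saddle point, on the geometries optimised at B3LYP-D3(BJ)/def2-SVP, the saddle point's and those of the minima on both sides, the barrier in electronic energy above the minimum at the reactant end of the path in the gas phase comes to 59.2 kcal/mol at B3LYP/def2-SVP, 60.8 kcal/mol at M06-2X/def2-TZVP, 58.6 kcal/mol at ωB97M-V/def2-TZVP and 58.9 kcal/mol at B3LYP-D3(BJ)/def2-SVP.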